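The bonds that have to be made, and any that have to be broken, are named by their atom labels in the reaction as drawn: `C[C:1](C#N)=[N+:2]=[N-:8].C/[N:6]=[CH:4]/CC(F)(F)F>>C[C@@:1]1(C#N)[N:2]=[N:8][N:6](C)[C@@H:4]1CC(F)(F)F`.

As drawn, from left to right, this step is a 1,3-dipolar cycloaddition of a diazo compound to an imine.

On the product side two bonds are new: C1-C4, joining the two carbon termini, and N8-N6, joining the terminal nitrogen of the diazo compound to the imine nitrogen. No pair of atoms bonded on the reactant side is parted outright. C1-N2 drops to a single bond, and C4-N6 drops to a single bond. In the diazo compound, C1 bears a methyl group and a cyano group and is doubly bonded to N2; N2 carries a formal positive charge and N8 a formal negative charge. In the imine, N6 bears a methyl group, while C4 bears one hydrogen and a methylene end capped by a trifluoromethyl group. The product is one uncharged molecule built on a ring of five atoms, in the sequence C1, N2, N8, N6, C4, with three nitrogens in a row. C1 and C4 are both drawn there as stereocentres.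

Reaction energies are differences between the separate, relaxed molecules of the two sides; one set of geometries, optimised at B3LYP-D3(BJ)/def2-SVP, serves both levels; the energies are electronic, in the gas phase.

The reaction energy of this step is -23.5 kcal/mol at B3LYP-D3(BJ)/def2-SVP, -26.7 kcal/mol at ωB97M-V/def2-TZVP; the shift is -3.2 kcal/mol.

Within the class, over 68 counted steps, the median shift is -2.1 kcal/mol, with eight of ten between -3.3 kcal/mol and -1.1 kcal/mol; this step, one of those counted, lies inside that span.

As to a further step of the class, the reaction energy at ωB97M-V/def2-TZVP is estimated as the one at B3LYP-D3(BJ)/def2-SVP less 2.1 kcal/mol, usually to within 1.2 kcal/mol, as far as that span reaches from the median; such a margin covers the move from one level to the other and says nothing of the error left at the second.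

For this step the rule yields -23.5 kcal/mol less 2.1 kcal/mol, that is -25.6 kcal/mol; the calculation at ωB97M-V/def2-TZVP has -26.7 kcal/mol; the difference, 1.1 kcal/mol, is inside the margin.

How often such an estimate holds was counted on some computed cases of the class; for further cases it may hold less often.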